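`CC(=O)[N-:5][N+:9](C)=[CH2:7].C[CH:4]=[CH2:6]`

Start with what stays the same in both reactions. Each one uses `[CH2:7]=[N+:9](C)[N-:5]C(C)=O`: N5 carries the acetyl group and a formal negative charge, N9 carries a methyl group and a formal positive charge, and C7 is a methylene end doubly bonded to N9. Each one also uses a second molecule with a double bond between C4 and C6, where C6 is a methylene end. What has to happen? C7-C4 forms, N5-C6 forms, C7-N9 drops to a single bond and C4-C6 drops to a single bond. The product in each case has a five-membered ring.

What is changed? One group. C4 carries a methyl group in `[CH2:6]=[CH:4]C` and a cyano group in `[CH2:6]=[CH:4]C#N`. Where does that group sit? Right on a reacting atom: C4 is one end of the new bond to C7, and C6 carries only hydrogens. You can now put the open questions. What does the swap do to the barrier? What happens to each of the two new bonds? Where does the charge sit?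

Take the barrier to begin with. Unless something else is named, an energy here is an electronic energy at ωB97M-V/def2-TZVP on geometries from B3LYP-D3(BJ)/def2-SVP in the gas phase, and a barrier is counted from the separated molecules. The members are compared by their exo transition states, and the endo ones are left out. In the calculation, going from the methyl member to the cyano member lowers the barrier in electronic energy above the separated molecules at ωB97M-V/def2-TZVP//B3LYP-D3(BJ)/def2-SVP in the gas phase by 6.2 kcal/mol, from 13.3 kcal/mol to 7.1 kcal/mol.

Now turn to the transition state of each member. By bond order is meant the Wiberg bond order in the IAO basis, by charge the IAO charge, at B3LYP-D3(BJ)/def2-SVP. Where on the path do these structures stand? As computed, the transition state is early in both members.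

The group stands on C4. The next bond to ask about is C7-C4. How long is it in each optimised structure? C7-C4 at the transition state of the methyl member, 2.25 Å, is shorter than that bond at the transition state of the cyano member, 2.41 Å. Now look at the other new bond, at the end of the double bond that carries only hydrogens. N5-C6 at the transition state of the methyl member, 2.29 Å, is longer than that bond at the transition state of the cyano member, 2.09 Å.

Where does each step end? The calculation has it that the reaction energy in electronic energy between the separate, relaxed molecules of the two sides at ωB97M-V/def2-TZVP//B3LYP-D3(BJ)/def2-SVP in the gas phase for the methyl member, -49.0 kcal/mol, and that for the cyano member, -48.4 kcal/mol, are about the same.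

Go back to the saddle points and ask what charge sits on the reacting atoms. Begin at C4, the atom with the group. The charge on C4 at the transition state of the cyano member, -0.26 e, is more negative than that at the transition state of the methyl member, -0.16 e. Its partner C7 comes next. The charge on C7 at the transition state of the methyl member, -0.16 e, and that at the transition state of the cyano member, -0.14 e, are about the same. Now move to the nitrogen end. The charge on N5 at the transition state of the cyano member, -0.28 e, is more positive than that at the transition state of the methyl member, -0.31 e. That leaves C6, the atom that meets N5. The charge on C6 at the transition state of the cyano member, -0.19 e, is more positive than that at the transition state of the methyl member, -0.24 e. Does the barrier go along with the charge on C6 in this pair?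

In this pair the lower barrier in electronic energy above the separated molecules at ωB97M-V/def2-TZVP//B3LYP-D3(BJ)/def2-SVP in the gas phase goes with the less negative charge on C6 at the transition state.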